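The groups at the reacting atoms can be read off the reaction as drawn: `[CH3:4][OH:3].C/[N:5]=[CH:9]/C1OCCO1>>[CH2:4]=[O:3].C[NH:5][CH2:9]C1OCCO1`. As drawn, from left to right, this step is an uncatalysed transfer of two hydrogens from an alcohol to an imine.

Which atoms of the alcohol take part? The alcohol is methanol. Its carbon C4 bears three hydrogens, one of them named H4, and its oxygen O3 bears H3. Neither atom carries any further group: the molecule has one carbon and one oxygen, and both react.

Which atoms of the imine take part? The double bond joins N5 to C9. N5 bears a methyl group and no hydrogen. C9 bears one hydrogen and a dioxolane ring, attached through the ring carbon that lies between the two ring oxygens. That ring has five atoms: two oxygens, this carbon and two methylene carbons. None of its atoms carries a label, and none of its bonds changes.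

What charges are drawn? No atom carries a formal charge on either side, and each side has two molecules.

Which bonds break? Two bonds break, both in methanol: H4-C4 and O3-H3.

Which bonds form? Two bonds form, both on the imine: H4-C9 is new at the carbon end and H3-N5 is new at the nitrogen end. H3 and H4 are the only atoms that change partners.

Which bonds keep their atoms and change order? C4-O3 rises to a double bond, and C9-N5 drops to a single bond.

What is new in the products? Methanol has become formaldehyde, with a carbon-oxygen double bond and two hydrogens on C4. The imine has become a secondary amine: N5 now bears the former H3 beside its methyl group, and C9 is a methylene carbon, bearing the former H4, next to the intact dioxolane ring.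

In this class two molecules meet at the saddle point; level, geometries and harmonic frequencies: B3LYP-D3(BJ)/def2-SVP; ideal gases, 298.15 K, 1 atm each; barriers count from the separated molecules. Added here are the changes in zero-point energy and thermal enthalpy and the entropy term, which is minus the temperature times the change in entropy. The barrier goes from 17.7 kcal/mol in electronic energy to 28.7 kcal/mol in free energy: by +11.0 kcal/mol. The entropy term alone comes to +13.5 kcal/mol: at the saddle point two molecules move as one unit, and free motion has turned into vibration. 76 reactions of the class are counted: their median correction is +10.6 kcal/mol, and four of five run from +10.0 kcal/mol to +12.3 kcal/mol; here it lies inside that range. For a further reaction of the class: its electronic barrier plus 10.6 kcal/mol, margin 1.7 kcal/mol: enough in at least four of five counted reactions. Here: 28.3 kcal/mol by the sum, 28.7 kcal/mol by the calculation: 0.4 kcal/mol apart, inside the margin. This step's electronic barrier is better taken from ωB97M-V/def2-TZVP, which on the same geometries gives 29.7 kcal/mol.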